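`C[C:5]1(C)[C:1](=O)[O:3][C:7]1(O)O`

Which bonds change in this step, and how far and which way is its barrier corrected?

The ring of atoms in which the bonds change runs through C5, C1, O3 and C7 in the reaction as drawn: `C[C:5]1(C)[C:1](=O)[O:3][C:7]1(O)O>>O[C:7](O)=[O:3].C[C:5](C)=[C:1]=O`. In this step a carbon-carbon bond breaks, a carbon-oxygen bond breaks, a carbon-carbon single bond becomes a double bond and a carbon-oxygen single bond becomes a double bond; the steps of its class, steps that start from one molecule, taken from two public data sets and computed anew, all share this pattern of bonds between the same elements. The class takes in which changing bonds share an atom and leaves out all else in a structure; in size the members go up to 9 non-hydrogen atoms.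

Now the molecules, one at a time. The reactant is a lactone whose ring has four atoms, three carbons and one oxygen. C1 is the carbonyl carbon of the lactone: it bears a doubly bonded oxygen and is joined to C5 and O3. C5 carries two methyl groups and is joined to C1 and C7. C7 bears two hydroxyl groups beside its ring bonds to C5 and O3, which puts three oxygens on one carbon.

Two ring bonds break in this step, C7-C5 and C1-O3, and the ring opens into two molecules. One is carbonic acid, `O[C:7](O)=[O:3]`: C7-O3 rises to a double bond, and C7 now bears that double bond and the two hydroxyl groups. The other is dimethylketene, `C[C:5](C)=[C:1]=O`: C5-C1 rises to a double bond, and C1 now carries two double bonds, one to C5 and one to its oxygen.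

In this class one molecule passes through the saddle point; level, geometries and harmonic frequencies: B3LYP-D3(BJ)/def2-SVP; an ideal gas, 298.15 K, 1 atm; barriers count from the minimum at the reactant end of the path. A Gibbs free energy of activation adds to the electronic barrier the changes in zero-point energy, thermal enthalpy and, times minus the temperature, entropy. This step's barrier: 43.1 kcal/mol in electronic energy, 41.1 kcal/mol in free energy; the correction is -2.0 kcal/mol. One molecule keeps its translation and nearly all its rotation: the entropy term alone comes to -0.1 kcal/mol. The class is counted over 90 steps: their median correction is -3.5 kcal/mol, and four in five of them fall between -4.6 kcal/mol and -2.7 kcal/mol; the step told here lies over that range. A margin of 1.1 kcal/mol around the electronic barrier less 3.5 kcal/mol took in at least four in five of these steps: keep it for a further step. Here: 43.1 kcal/mol less 3.5 kcal/mol leaves 39.6 kcal/mol, against 41.1 kcal/mol computed: 1.5 kcal/mol apart, outside the margin.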